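The nitrile oxide `FC(F)(F)[C:9]#[N+:3][O-:7]` bears a trifluoromethyl group on its carbon C9. C9 is bonded to N3, and N3 is bonded in turn to O7, the atom with the formal negative charge. The alkene `COC[CH:8]=[CH2:1]` has two unlike ends: C1 is a bare methylene end, while C8 carries a hydrogen and a methoxymethyl group. Each molecule offers two reacting atoms, and there are two ways to join them.

On the substituted carbon at carbon path, C9-C8 forms and O7-C1 forms, which gives `COC[C@@H:8]1[CH2:1][O:7][N:3]=[C:9]1C(F)(F)F`. There the methoxymethyl group stands on the ring carbon C8, next to C9, and O7 is bonded to the methylene C1. On the substituted carbon at oxygen path, C9-C1 forms and O7-C8 forms, which gives `COC[C@H:8]1[CH2:1][C:9](C(F)(F)F)=[N:3][O:7]1`. Here C8 carries the same group and is bonded directly to O7, while the methylene C1 lies between C8 and C9. Both products hold a ring of five atoms. On either path C8-C1 drops to a single bond and C9-N3 drops to a double bond.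

From these structures the forecaster reasoned that the carbon-carbon bond would form in advance of the carbon-oxygen bond. The forecaster thought that placing that bond at C1 would keep the trifluoromethyl group away from the methoxymethyl group. The forecaster expected that the trifluoromethyl group would make the nitrile oxide strongly electron-poor, so that the alkene's filled orbital and the dipole's empty orbital would govern the interaction. The alkene's filled orbital should have its larger coefficient at C1, and the dipole's empty orbital should have its larger coefficient at C9. That match would favour the C9-C1 bond. The forecaster argued that oxygen would then close onto C8, where partial positive character should be better stabilised by the alkyl branch and the nearby ether, but was mistaken about the ether, whose oxygen lies beyond a saturated carbon and withdraws electrons inductively. The forecaster expected that the substituted carbon at oxygen path would have the lower barrier.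

Energies are given in electronic energy at ωB97M-V/def2-TZVP//B3LYP-D3(BJ)/def2-SVP in the gas phase, unless something else is named, and a barrier is counted from the separated molecules. On the barriers themselves, the blind forecast that the substituted carbon at oxygen path would have the lower barrier does not hold: the barrier in electronic energy above the separated molecules at ωB97M-V/def2-TZVP//B3LYP-D3(BJ)/def2-SVP in the gas phase on the substituted carbon at carbon path, 10.2 kcal/mol, and that on the substituted carbon at oxygen path, 10.7 kcal/mol, are about the same.

On both paths the reacting atoms form a ring of five atoms at the transition state. By bond order is meant the Wiberg bond order in the IAO basis, at B3LYP-D3(BJ)/def2-SVP. The saddle point on one side shows lengths of 2.22 Å for C9-C8 and 2.34 Å for O7-C1 at the transition state of the substituted carbon at carbon path. C9-C8 stands at 30% of its change in bond order, and O7-C1 stands at 24% of its change in bond order. Its counterpart shows lengths of 2.22 Å for C9-C1 and 2.48 Å for O7-C8 at the transition state of the substituted carbon at oxygen path. C9-C1 stands at 28% of its change in bond order, and O7-C8 stands at 19% of its change in bond order. As for the position along the reaction coordinate, the transition state is early in both paths.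

Set beside each other, the barrier in electronic energy above the separated molecules at ωB97M-V/def2-TZVP//B3LYP-D3(BJ)/def2-SVP in the gas phase of the substituted carbon at oxygen path and that of the substituted carbon at carbon path lie 0.5 kcal/mol apart, which counts as about the same. The substituted carbon at carbon path and the substituted carbon at oxygen path lie too close to name a winner. For the two products, the reaction energy in electronic energy between the separate, relaxed molecules of the two sides at ωB97M-V/def2-TZVP//B3LYP-D3(BJ)/def2-SVP in the gas phase on the substituted carbon at carbon path, -57.2 kcal/mol, and that on the substituted carbon at oxygen path, -58.0 kcal/mol, are about the same. A second reading of the climb gives a barrier of 5.2 kcal/mol in electronic energy above the separated molecules at B3LYP-D3(BJ)/def2-SVP in the gas phase on the substituted carbon at carbon path. Beside it stands a barrier of 6.2 kcal/mol in electronic energy above the separated molecules at B3LYP-D3(BJ)/def2-SVP in the gas phase on the substituted carbon at oxygen path.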